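I begin with the drawing: `c1(oc(-c2cccc3c2cccc3)cc1)/[CH:4]=[N:6]\c1ccc(cc1)F.[N:11]1(/[CH:5]=[CH:2]/C)CCC[C@H]1[C:9]([OH:10])=O>>c1c([NH:6][C@H:4]([C@H:2](C)/[CH:5]=[N+:11]2\CCC[C@H]2[C:9](=O)[O-:10])c2ccc(-c3cccc4ccccc43)o2)ccc(c1)F`. C4 carries a hydrogen and a furan ring, and that ring bears a naphthyl group. C4 is double-bonded to N6, and N6 carries the fluorophenyl ring. On the other molecule, C2 carries a methyl group and is double-bonded to C5. C5 sits on N11, the ring nitrogen of the proline unit. The acid group of that unit holds C9 and O10, with H10 on O10. Now the changes. C4-C2 is a new bond. N6-H10 is a new bond. H10-O10 breaks. C5-C2 drops to a single bond, N6-C4 falls to a single bond, and N11-C5 becomes a double bond. In the product N11 carries a positive formal charge and O10 a negative one. As drawn, the step is an addition of a proline enamine to an imine. How high is its barrier? And which number do I call the barrier, when one saddle point has several?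

I commit to one convention: gas-phase electronic energy is meant, counted from the separate molecules, if nothing else is said. Both geometries and energies were taken from OrbMol v2, which is a neural network potential. The calculation yields a 7.6 kcal/mol barrier above the isolated molecules, in electronic energy. A single starting conformer lies behind the barrier.

Next, the kind of energy. I go from the bare electronic energy straight to free energy. The treatment of low modes after Grimme gives each vibration an entropy between that of a harmonic oscillator and that of a free rotor, the softer the vibration the closer to the rotor, while zero-point energy and enthalpy stay harmonic. I write down a 23.5 kcal/mol barrier above the separate molecules, in free energy (low modes after Grimme, at 298 K and 1 atm). Free energy in place of electronic energy raises the barrier from the isolated molecules by 15.9 kcal/mol.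

Now the count itself. From where do I measure? Two partners react here, and that gives me two zeros. I turn to the second zero and note an 18.5 kcal/mol barrier above the complex of the two partners, in electronic energy. Counting from the partners' complex instead of the isolated molecules puts 10.9 kcal/mol on the electronic barrier. The same saddle point also carries a 20.3 kcal/mol barrier above the complex of both partners, in free energy.

Where does the step lead? This step has a reaction energy that comes to -4.0 kcal/mol between the minima at either end (counted from the reactants' complex, not from the separate molecules), in electronic energy. The potential approximates ωB97M-V with def2-TZVPD. To match DFT on steps of this kind, the energy of the saddle point was lowered by three tenths of a kcal/mol. Zero-point energy is not part of the electronic energies, while a hydrogen moves in this step.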